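`[cH:1]1[cH:3][n:6][n:7][cH:5][n:4]1.[CH2:11]=[CH2:8]>>[CH:1]1=[N:4][C@@H:5]2[N:7]=[N:6][C@H:3]1[CH2:11][CH2:8]2`

`[cH:1]1[cH:3][n:6][n:7][cH:5][n:4]1.C[Si](C)(C)O[CH:8]=[CH2:11]>>C[Si](C)(C)O[C@H:8]1[C@H:5]2[N:7]=[N:6][C@H:3]([CH:1]=[N:4]2)[CH2:11]1`

Taken from left to right as drawn, each of the two reactions is a Diels-Alder reaction of an azine with an alkene or allene.

The left-hand side of each reaction holds the same six-membered ring, with the atoms C1, C3, N6, N7, C5 and N4, beside a separate alkene with the double bond C11-C8. In the hydrogen member this alkene is ethene; in the trimethylsiloxy member it carries the trimethylsiloxy group on C8. The right-hand side of each reaction holds one bicyclic molecule. Its bridgeheads C3 and C5 are linked by three bridges of two atoms each: N6 and N7, C1 and N4, and C11 and C8. Two new bonds stand on the right-hand side: C3-C11 forms and C5-C8 forms. C11-C8 drops to a single bond. N6-N7 rises to a double bond, and C1-N4 rises to a double bond. C3-N6, N7-C5, C1-C3 and C5-N4 each drop to a single bond. The one group that is changed is the substituent on C8: a hydrogen atom in the hydrogen member, and in the trimethylsiloxy member a trimethylsiloxy group bound through its oxygen. C8 is itself an atom whose bonds change, so the group stands directly on such an atom on both sides: on the left on a carbon of the double bond, on the right on a ring carbon bonded to C5 and C11.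

A reaction energy is, for both members, the difference between the separate, relaxed molecules of the two sides, left-hand side subtracted from right-hand side; which member has the lower, that is the more negative, reaction energy is said only for differences above 1.0 kcal/mol; the four numbers rest on the structures optimised in the gas phase; neither the kind of energy nor the level changes: each number is an electronic reaction energy at B3LYP-D3(BJ)/def2-SVP. The hydrogen member's reaction energy in the gas phase amounts to -18.0 kcal/mol, the trimethylsiloxy member's to -13.7 kcal/mol: a difference of 4.3 kcal/mol, and the hydrogen member lies lower. For the reaction energy in a conductor-like polarizable continuum model of toluene the calculation returns -17.6 kcal/mol for the hydrogen member and -12.4 kcal/mol for the trimethylsiloxy member: the hydrogen member is lower in reaction energy by 5.2 kcal/mol. The difference, the trimethylsiloxy member's reaction energy less the hydrogen member's, is itself a reaction energy: that of a formal exchange, the trimethylsiloxy member's reaction run forwards and the hydrogen member's run backwards. Between the gas phase and the conductor-like model of toluene the shifts in reaction energy are +0.4 kcal/mol for the hydrogen member, +1.3 kcal/mol for the trimethylsiloxy member; with its sign, the difference is +4.3 kcal/mol before and +5.2 kcal/mol after the change, 0.9 kcal/mol apart. For this class the count runs over 319 pairs, which draw on 277 reactions: the median sizes are 0.9 kcal/mol for the shift of a reaction energy and 0.4 kcal/mol for the change of a difference; in eight pairs out of ten the change stays at 0.7 kcal/mol or less; a lower member can be named in the gas phase in 233 pairs: in the conductor-like model of toluene the same member is lower in 217, the other in none, and the call is too close in 16; the pairs counted for the class include this pair. If a pair is a new one of this class, the difference in the gas phase is kept as the estimate in the conductor-like model of toluene, with 0.7 kcal/mol either way covering eight cases out of ten; the ranking is kept in 217 of 233 ranked pairs; single reaction energies are shifted at least twice as much, 0.9 kcal/mol against 0.4 kcal/mol in the median; the 0.7 kcal/mol reflects how the differences scatter, not how accurate the continuum model is. Carried over unchanged, this pair's difference would be off by 0.9 kcal/mol, outside the 0.7 kcal/mol allowed; and the hydrogen member keeps the lower reaction energy from the gas phase to the conductor-like model of toluene.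

How often such an estimate holds was counted on some computed cases of the class; for further cases it may hold less often.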